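`CCC[C-:4]([C:9](C)=[CH2:7])[N+:5](C)=[CH2:2]`

The single change between the two structures is the group on C4: a propyl group in the propyl member, a fluorine atom in the fluoro member. The propyl reactant is `CCC[C-:4]([C:9](C)=[CH2:7])[N+:5](C)=[CH2:2]` and the fluoro reactant is `C[C:9](=[CH2:7])[C-:4](F)[N+:5](C)=[CH2:2]`. The case is a clean one for discussion: one group is exchanged, and the reacting atoms keep their labels in both members. The step of the propyl member is drawn as `CCC[C-:4]([C:9](C)=[CH2:7])[N+:5](C)=[CH2:2]>>CCC[C:4]1=[C:9](C)[CH2:7][CH2:2][N:5]1C`.

In each reactant, C4 carries the formal negative charge and N5 the formal positive charge, and C2 and C7 are methylene ends. C2-C7 is the new bond, and it closes the ring of the product `CCC[C:4]1=[C:9](C)[CH2:7][CH2:2][N:5]1C`, a five-membered ring. Along the path, N5-C2 drops to a single bond. C9-C7 drops to a single bond as well, and C4-C9 rises to a double bond.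

The varied group sits on neither end of C2-C7. C4 is bonded to N5, which holds C2, and to C9, which holds C7. What, then, does the exchange at C4 do to the barrier of the ring closure? What does it do to the forming bond at the transition state, and to the energy of the whole step?

Throughout, the level is ωB97M-V/def2-TZVP//B3LYP-D3(BJ)/def2-SVP in the gas phase, the energies are given in electronic energy and a barrier is counted from the reactant at its lowest located minimum, unless something else is named. In the calculation, going from the propyl member to the fluoro member lowers the barrier in electronic energy above the reactant at its lowest located minimum at ωB97M-V/def2-TZVP//B3LYP-D3(BJ)/def2-SVP in the gas phase by 2.3 kcal/mol, from 8.2 kcal/mol to 5.9 kcal/mol.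

Now the transition state of each member. Bond orders are Wiberg bond orders in the IAO basis, at B3LYP-D3(BJ)/def2-SVP. As for the place of the saddle point on the path, the transition state is early in both members. How far apart do C2 and C7 stand at each saddle point? In the optimised structures, C2-C7 at the transition state of the propyl member, 2.49 Å, and that bond at the transition state of the fluoro member, 2.52 Å, are about the same.

Where does each step end? The fluoro member closes to `C[C:9]1=[C:4](F)[N:5](C)[CH2:2][CH2:7]1`, with the fluorine atom still on C4. For the step as a whole, the reaction energy in electronic energy between the reactant and the product, each at its lowest located minimum at ωB97M-V/def2-TZVP//B3LYP-D3(BJ)/def2-SVP in the gas phase for the propyl member, -51.8 kcal/mol, and that for the fluoro member, -52.0 kcal/mol, are about the same.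

The barriers can also be read at the level of the geometries, where the barrier in electronic energy above the reactant at its lowest located minimum at B3LYP-D3(BJ)/def2-SVP in the gas phase for the fluoro member, 6.9 kcal/mol, is lower than that for the propyl member, 8.8 kcal/mol.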